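`c1coc([C@@H:9]([CH3:6])[O:4][CH:2]=[O:7])c1>>c1coc([CH:9]=[CH2:6])c1.[O:4]=[CH:2][OH:7]`

`Fc1ccccc1[C@@H:9]([CH3:6])[O:4][CH:2]=[O:7]>>Fc1ccccc1[CH:9]=[CH2:6].[O:4]=[CH:2][OH:7]`

The two reactions shown share their class: either one, taken from left to right as drawn, is an ester pyrolysis (syn elimination of an acid from a carboxylic or carbonic ester).

Both reactions have the same named atoms. On the left-hand side stands one ester molecule, in which O4 links C9 to the formyl carbon C2, C2 bears the doubly bonded O7, and C9 bears the methyl carbon C6 with its hydrogen H6. On the right-hand side stand two molecules: an alkene with C6 and C9 as its double-bonded carbons, and formic acid, with O4 doubly bonded to C2 and the former H6 on O7. The bonds that are new and those that are gone are identical in the two reactions. The H6-O7 bond forms; the H6-C6 and C9-O4 bonds break. C6-C9 rises to a double bond, O4-C2 rises to a double bond, and C2-O7 drops to a single bond. The one group that is changed is the ring substituent on C9, an atom whose bonds change, and it stands on C9 on both sides. In the 2-furyl member it is a five-membered ring with one oxygen, bonded to C9 through the ring carbon next to that oxygen. In the 2-fluorophenyl member it is a six-membered carbon ring, with fluorine on the ring carbon next to the one bonded to C9.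

Only the level changes; the reaction energies stay electronic and in the gas phase; which member has the lower, that is the more negative, reaction energy is said only for differences above 1.0 kcal/mol; the structures of reactants and products were optimised once, at B3LYP-D3(BJ)/def2-SVP, and both levels use them; for both members the reaction energy is taken between the separate, relaxed molecules of the two sides, right-hand side less left-hand side.

The reaction energies at B3LYP-D3(BJ)/def2-SVP are 17.2 kcal/mol (the 2-furyl member) and 19.6 kcal/mol (the 2-fluorophenyl member): a difference of 2.4 kcal/mol, and the 2-furyl member lies lower.

At ωB97M-V/def2-TZVP the 2-furyl member shows a reaction energy of 16.4 kcal/mol, the 2-fluorophenyl member one of 18.3 kcal/mol: the 2-furyl member is lower in reaction energy by 1.9 kcal/mol.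

Run the 2-fluorophenyl member's reaction forwards and the 2-furyl member's backwards, on paper: the energy of that exchange is the 2-fluorophenyl member's reaction energy less the 2-furyl member's.

Putting ωB97M-V/def2-TZVP in place of B3LYP-D3(BJ)/def2-SVP shifts the 2-furyl member's reaction energy by -0.8 kcal/mol and the 2-fluorophenyl member's by -1.3 kcal/mol; the difference between the two changes by 0.5 kcal/mol, from +2.4 kcal/mol to +1.9 kcal/mol.

For this class the count runs over 202 pairs, which draw on 216 reactions: by size, reaction energies shift by 1.5 kcal/mol in the median and differences change by 0.7 kcal/mol; eight in ten differences change by no more than 1.9 kcal/mol; for the 128 pairs that can be ranked at B3LYP-D3(BJ)/def2-SVP, the ranking at ωB97M-V/def2-TZVP is the same in 105, reversed in none and too close to call in 23; this pair is one of the pairs counted for the class.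

In the case of one more pair from this class, estimate the difference at ωB97M-V/def2-TZVP by the one at B3LYP-D3(BJ)/def2-SVP; eight times out of ten the two lie within 1.9 kcal/mol; of the 128 ranked pairs the ranking survives in 105; a difference changes by 0.7 kcal/mol in the median, a reaction energy on its own shifts by 1.5 kcal/mol: at least twice as much; the 1.9 kcal/mol reflects how the differences scatter, not how accurate either level is.

This pair: a change of 0.5 kcal/mol in the difference, within the 1.9 kcal/mol that covers eight pairs in ten; at B3LYP-D3(BJ)/def2-SVP as at ωB97M-V/def2-TZVP, the lower reaction energy belongs to the 2-furyl member.

How often such an estimate holds was counted on some computed cases of the class; for further cases it may hold less often.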